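In `C[C:6](C)=[N+:1]=[N-:4].FC(F)(F)[C:7]#[N:9]>>C[C:6]1(C)[N:1]=[N:4][N:9]=[C:7]1C(F)(F)F`, two methyl groups sit on C6, the carbon of the diazo group, and a trifluoromethyl group sits on C7, the carbon of the cyano group. As drawn, from left to right, this step is a 1,3-dipolar cycloaddition of a diazo compound to a nitrile. Two separate molecules stand on the left. In `C[C:6](C)=[N+:1]=[N-:4]`, C6 is double-bonded to N1, which carries a formal positive charge and is double-bonded in turn to N4, the terminal nitrogen, with its formal negative charge. In `FC(F)(F)[C:7]#[N:9]`, C7 is triple-bonded to N9, a terminal nitrogen with no other substituent. One molecule stands on the right: `C[C:6]1(C)[N:1]=[N:4][N:9]=[C:7]1C(F)(F)F`, a five-membered ring of two carbons and three nitrogens, with no formal charges. Two bonds are new on the product side: C6-C7 forms between the two carbons, and N4-N9 forms between the two terminal nitrogens. No bond breaks as drawn. C6-N1 drops to a single bond. C7-N9, drawn triple in the nitrile, is drawn double in the product. In the product, C6 has four single bonds, to two methyl carbons, N1 and C7. C7 has three neighbours: N9, C6 and the carbon of the trifluoromethyl group. By reaction energy is meant the difference between the separate, relaxed molecules of the two sides; the two levels differ in how the energy is computed, not in the structures: the geometries are those of B3LYP-D3(BJ)/def2-SVP; the comparison is of electronic energies in the gas phase. For this step the calculation gives a reaction energy of -23.0 kcal/mol at M06-2X/def2-TZVP and of -27.2 kcal/mol at ωB97M-V/def2-TZVP; the shift is -4.2 kcal/mol. For this class (63 counted steps), the shift has its median at -4.5 kcal/mol; -5.3 kcal/mol to -3.9 kcal/mol holds eight of ten; this step is among those counted and lies inside that span. For a further step of this class, the class's rule gives that step's reaction energy at ωB97M-V/def2-TZVP as the one at M06-2X/def2-TZVP less 4.5 kcal/mol, usually to within 0.8 kcal/mol, that span's farthest reach from its median; what the margin covers is the shift's spread among the counted steps, not the error of either level. This step by the rule: -23.0 kcal/mol less 4.5 kcal/mol comes to -27.5 kcal/mol; the calculation at ωB97M-V/def2-TZVP has -27.2 kcal/mol, a gap of 0.3 kcal/mol, inside the margin.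

How often such an estimate holds was counted on some computed cases of the class; for further cases it may hold less often.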